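How high is the barrier to swinging one half of this molecule past the other? Here is what I have been looking at: `OC(=O)C([S:7][c:5]1[n:10]([c:8]2[cH:1]ccnc2n1)-[c:2]1[c:3]2c(c(c[cH:4]1)C#N)ccc[cH:9]2)(C)C`.

OrbMol v2 (a neural network potential) produced energies and structures.

Walk through it with me, starting at N10. That atom sits in a five-membered ring fused to a pyridine ring, and its bond to C2 joins this pair of rings to a naphthalene carrying a cyano group on the carbon opposite C2. Out on S7 hangs a carbon with two methyl groups and a carboxylic acid, and I leave that tail aside for now. The part that moves is N10-C2, and everything else rides along with one ring system or the other.

No bond forms or breaks: this is a turn around the bond linking two aromatic rings, through the flat form.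

Next to the axis, C8 belongs to a fused ring, C5 bears a sulfur substituent, C4 bears a hydrogen and C3 belongs to a fused ring. Going through the plane brings C5 past C4 and C8 past C3. Watch the named hydrogens on those edges: H1 on the carbon next to C8, and H9 on the carbon next to C3.

The drawing leaves several things open. How far do the two ring systems come into one plane on the way over? Does the bond N10-C2 stretch to let them by? What happens to the angle at N10? Which atoms end up nearest each other on each edge? And how does the end compare with the start?

Take the shape first. The twist of one ring against the other reads 21° in the transition structure, against about 75° in the form it leaves and about 70° in the form it reaches. At the saddle point the torsion angle C5-N10-C2-C3 comes to 163°. In the form it leaves N10-C2 is 1.42 Å, at the transition state 1.43 Å, in the form it reaches 1.42 Å. The angle C5-N10-C2 moves from 128° through 121° in the transition structure to 127°.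

The two edges come next. Where C5 passes C4, the nearest approach is S7···H4 at 2.33 Å. On the edge where C8 faces C3, the closest contact at the saddle point is H1···H9 at 1.77 Å.

The potential approximates ωB97M-V with def2-TZVPD.

Now for the energies.

The scale is gas-phase electronic energy, from the starting form.

The turn goes over a saddle point 29.8 kcal/mol above the start.

One initial conformer stands behind the barrier.

The end lies at 0.9 kcal/mol against the start, which counts as level.

A second flat form, C5 beside C3, was left out.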